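Start with the groups at the reacting atoms, read straight off the drawing: `COC/[C:5](C)=[S+:8]/[O-:2].FC(F)(F)[C:3]#[CH:6]>>COC[C@@:5]1(C)[S:8][O:2][CH:6]=[C:3]1C(F)(F)F`. As drawn, from left to right, this step is a 1,3-dipolar cycloaddition of a sulfine (a thiocarbonyl oxide) to an alkyne.

On the left sits the sulfine `COC/[C:5](C)=[S+:8]/[O-:2]`. Its carbon C5 carries a methyl group and a methoxymethyl group and bears no hydrogen, and the ether oxygen of the methoxymethyl group stands two bonds away from C5. C5 is double-bonded to S8, and S8 carries O2. The drawing puts a formal plus charge on S8 and a formal minus charge on O2.

The partner is the terminal alkyne `FC(F)(F)[C:3]#[CH:6]`. C3 carries the trifluoromethyl group, and C6 carries the one alkyne hydrogen. The two ends of the triple bond are different, and the labels say which end meets which atom of the sulfine: C5 meets C3, the carbon with the trifluoromethyl group, and O2 meets C6, the carbon with the hydrogen.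

Two bonds form in the same step, C5-C3 and O2-C6. C5-S8 drops to a single bond. C3-C6, a triple bond on the left, is a double bond on the right.

New in the product `COC[C@@:5]1(C)[S:8][O:2][CH:6]=[C:3]1C(F)(F)F` is a five-membered ring that holds sulfur and oxygen side by side, with C3 and C6 as its two alkene carbons. S8 and O2 carry no formal charge there. C5 is now a stereocentre, bearing the methyl group, the methoxymethyl group, S8 and C3.

Counted from the separated molecules: electronic energies, gas phase, geometries from B3LYP-D3(BJ)/def2-SVP throughout. From M06-2X/def2-TZVP to ωB97M-V/def2-TZVP this step's barrier goes from 20.1 kcal/mol to 19.5 kcal/mol: by -0.6 kcal/mol. That move has a median of -0.5 kcal/mol in its class (511 steps computed alike) and runs from -1.1 kcal/mol to +0.2 kcal/mol in eight of ten: this step lies inside that span. The class's median move, -0.5 kcal/mol, is small: what counts on a next step of this class computed alike is the allowance: the barrier at M06-2X/def2-TZVP with the median added came within 0.7 kcal/mol of the barrier at ωB97M-V/def2-TZVP in eight of ten or more of these steps. For this step too the sum came within the allowance: 19.6 kcal/mol, 0.1 kcal/mol from its barrier at ωB97M-V/def2-TZVP.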